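You start with the drawing, and with the groups that sit on or next to the reacting atoms: `C[CH:4]([C-:2]=[NH2+:5])[C:9](=O)O>>C/[CH:4]=[C:2](\[C:9](=O)O)[NH2:5]`. The bonds that change in this step: a carbon-carbon bond forms, a carbon-carbon bond breaks, a carbon-carbon single bond becomes a double bond and a carbon-nitrogen double bond becomes a single bond; the members of its class, steps that start from one molecule, drawn from a public data set and recomputed here, share this pattern. Membership goes by the changing bonds and by which of them share an atom, not by what else the molecule bears; the largest member has 9 non-hydrogen atoms.

What do you see at C4 in the reactant? C4 carries a methyl group, one hydrogen, the carboxyl carbon C9 and C2. And at C2? This atom has two neighbours as drawn, C4 and N5, and it bears a formal negative charge. N5 is joined to C2 by a double bond, carries two hydrogens and bears a formal positive charge, so the molecule as a whole is neutral. C9 belongs to the carboxyl group, with its carbonyl oxygen and its hydroxyl group, and its one link to the carbon chain is C9-C4.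

Which bonds change between these atoms? C9-C4 breaks and C9-C2 forms. C2-N5 drops to a single bond, and C2-C4 rises to a double bond. What does the saddle point look like? There C2, C4 and C9 form a three-membered ring, and N5 lies outside it. What is new in the product is the C2-C4 double bond: C2 now bears the amino group and the carboxyl group, C4 the methyl group and one hydrogen, and the formal charges are gone.

Both barriers count from the minimum at the reactant end of the path, at B3LYP-D3(BJ)/def2-SVP, with geometries and harmonic frequencies of that level, as an ideal gas at 298.15 K and 1 atm; in this class one molecule passes through the saddle point. The Gibbs free energy of activation is the electronic barrier plus the changes in zero-point energy and thermal enthalpy, plus the entropy term, which is minus the temperature times the change in entropy. This step's barrier: 29.1 kcal/mol in electronic energy, 27.9 kcal/mol in free energy; the correction is -1.2 kcal/mol. The class is counted over 114 steps: their median correction is -1.3 kcal/mol, and four in five of them fall between -2.2 kcal/mol and -0.5 kcal/mol; the step told here lies inside that range. For a further step of the class: its electronic barrier less 1.3 kcal/mol, margin 0.9 kcal/mol: enough in at least four of five counted steps. Tried on this step: 29.1 kcal/mol with 1.3 kcal/mol taken off comes to 27.8 kcal/mol; the calculation gives 27.9 kcal/mol: 0.1 kcal/mol off, inside the margin.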